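`CC(N)[C:2](=[O:1])[CH:8](C)[NH2:5]`

Bonds to make and break here, by label: C2-N5, C8-O1, C8-N5, with C2-O1 on top, all in `CC(N)[C:2](=[O:1])[CH:8](C)[NH2:5]>>CC(N)[C:2]1([NH2:5])[O:1][CH:8]1C`.

The steps classed with this one are steps that start from one molecule, taken from two public data sets and computed anew; they share one pattern of bonds with it: a carbon-nitrogen bond forms, a carbon-oxygen bond forms, a carbon-nitrogen bond breaks and a carbon-oxygen double bond becomes a single bond. The class takes in which changing bonds share an atom and leaves out all else in a structure; in size the members go up to 9 non-hydrogen atoms.

The reactant is an open-chain ketone with two amino groups, and its carbonyl carbon C2 carries the double-bonded oxygen O1. C2 has two carbon neighbours. One is C8, which bears a methyl group, one hydrogen and the amino nitrogen N5. The other is an unlabelled carbon with a methyl group, one hydrogen and the second amino group. Both structures are neutral and drawn without formal charges, and the two are isomers.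

N5 has to end up on the neighbouring carbon. C8-N5 breaks and C2-N5 forms. O1 picks up a second carbon partner: C8-O1 forms and C2-O1 drops to a single bond. At the saddle point the reacting atoms form a ring of four atoms.

The product is an oxirane, with a new three-membered ring of C2, O1 and C8. In it C2 bears N5 as its amino group next to the aminoethyl side chain, and C8 bears its methyl group and one hydrogen.

Gas phase, electronic energies, barriers from the minimum at the reactant end of the path; the geometries come from B3LYP-D3(BJ)/def2-SVP. This step's barrier reads 67.5 kcal/mol at B3LYP/def2-SVP and 67.2 kcal/mol at B3LYP-D3(BJ)/def2-SVP, a move by -0.3 kcal/mol. The 109 steps of its class computed alike show -0.3 kcal/mol in the median for that change, eight of ten between -0.9 kcal/mol and +0.7 kcal/mol: this step lies inside that span. A small median move, -0.3 kcal/mol: the allowance is what to mind; the barrier at B3LYP-D3(BJ)/def2-SVP of a next step computed alike is estimated by its barrier at B3LYP/def2-SVP with the class's median added, give or take 1.0 kcal/mol: of the steps counted, eight of ten or more bear that out. With nothing added this step's barriers at B3LYP/def2-SVP and at B3LYP-D3(BJ)/def2-SVP lie 0.3 kcal/mol apart; adding the median gives 67.2 kcal/mol and leaves 0.0 kcal/mol: within the allowance. This step is one of the 109 steps counted.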